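In the azide `CS(=O)(=O)[N:1]=[N+:7]=[N-:3]`, N1 bears a methylsulfonyl group, N7 stands in the middle of the three-nitrogen chain, and N3 is the terminal nitrogen, with no substituent. In the alkene `C1CC[C:6](=[CH2:8])C1`, the double bond joins C8, a methylene end with two hydrogens, to C6, a carbon of a five-membered ring with two ring carbons as neighbours. The two ends of each partner are thus different, and two pairings of those ends are possible.

One path forms N1-C8 and N3-C6. This is the substituted carbon at terminal nitrogen path: `CS(=O)(=O)[N:1]=[N+:7]=[N-:3].C1CC[C:6](=[CH2:8])C1>>CS(=O)(=O)[N:1]1[N:7]=[N:3][C:6]2(CCCC2)[CH2:8]1`. The other forms N1-C6 and N3-C8. This is the substituted carbon at substituted nitrogen path: `CS(=O)(=O)[N:1]=[N+:7]=[N-:3].C1CC[C:6](=[CH2:8])C1>>CS(=O)(=O)[N:1]1[N:7]=[N:3][CH2:8][C:6]12CCCC2`. Two bonds form on each path. On each, N1-N7 drops to a single bond, and the carbon-carbon double bond of the alkene drops to a single bond as well. In both paths the reacting atoms form a ring of five atoms at the transition state. The paths differ in which alkene carbon bonds to N1.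

The forecaster reasoned that the sulfonyl group would pull electron density out of the azide and that N3 would be the electrophilic end. The forecaster expected the occupied orbital of the alkene to be largest on C8 and expected C8 to be the exposed end. It reasoned that N3 should therefore bond to C8 in the leading event and that positive character would then gather on C6. The forecaster thought that C6 could bear that character with its two alkyl arms. The forecaster judged that the opposite pairing would leave the positive character on C8, a primary carbon expected to stabilise it poorly. The forecaster expected that the path forming N1-C6 and N3-C8 would have the lower barrier; it guessed the size of the gap as well.

Here the level is ωB97M-V/def2-TZVP//B3LYP-D3(BJ)/def2-SVP in the gas phase, energies are told in electronic energy and a barrier is measured from the separated molecules, save where something else is named. The blind forecast that the substituted carbon at substituted nitrogen path would have the lower barrier holds: the barrier in electronic energy above the separated molecules at ωB97M-V/def2-TZVP//B3LYP-D3(BJ)/def2-SVP in the gas phase on the substituted carbon at substituted nitrogen path, 17.1 kcal/mol, is lower than that on the substituted carbon at terminal nitrogen path, 20.3 kcal/mol. As to the size of the separation, the blind forecast of 4.0 kcal/mol for the gap by which the substituted carbon at substituted nitrogen path would lie below the other, both barriers taken in electronic energy above the separated molecules at ωB97M-V/def2-TZVP//B3LYP-D3(BJ)/def2-SVP in the gas phase, came out 0.8 kcal/mol too large, which counts as a hit.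

What do the two transition states look like? By bond order is meant the Wiberg bond order in the IAO basis, by charge the IAO charge, at B3LYP-D3(BJ)/def2-SVP. Each new bond can be traced from the separated molecules toward the product. In the optimised structure, N1-C8 has covered 33% of the way to its product bond order at the transition state of the substituted carbon at terminal nitrogen path, and N3-C6 has covered 35% of the way to its product bond order. The other pairing has its own two figures: N1-C6 has covered 25% of the way to its product bond order at the transition state of the substituted carbon at substituted nitrogen path, and N3-C8 has covered 44% of the way to its product bond order. Within that pairing, at the transition state of the substituted carbon at substituted nitrogen path, N3-C8 is further along than N1-C6. Placed along the reaction coordinate, the transition state is early in both paths.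

Set side by side, the substituted carbon at substituted nitrogen path is favoured over the substituted carbon at terminal nitrogen path, of the paths computed. Expressed as a single gap, the barrier in electronic energy above the separated molecules at ωB97M-V/def2-TZVP//B3LYP-D3(BJ)/def2-SVP in the gas phase of the substituted carbon at terminal nitrogen path lies 3.2 kcal/mol above that of the substituted carbon at substituted nitrogen path. The geometry optimisation supplies a second pair of barriers: the barrier in electronic energy above the separated molecules at B3LYP-D3(BJ)/def2-SVP in the gas phase on the substituted carbon at substituted nitrogen path, 9.0 kcal/mol, is lower than that on the substituted carbon at terminal nitrogen path, 13.6 kcal/mol. For the two products, `CS(=O)(=O)N1N=NCC12CCCC2` and `CS(=O)(=O)N1CC2(CCCC2)N=N1`, the reaction energy in electronic energy between the separate, relaxed molecules of the two sides at ωB97M-V/def2-TZVP//B3LYP-D3(BJ)/def2-SVP in the gas phase on the substituted carbon at substituted nitrogen path, -30.8 kcal/mol, is higher than that on the substituted carbon at terminal nitrogen path, -32.3 kcal/mol.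

The atoms that carry the new bonds remain to be compared at the two saddle points. At the azide terminus, the charge on N3 at the transition state of the substituted carbon at substituted nitrogen path, -0.12 e, and that at the transition state of the substituted carbon at terminal nitrogen path, -0.13 e, are about the same. The alkene carbons of one path show C6 with a charge of 0.11 e at the transition state of the substituted carbon at substituted nitrogen path and C8 with a charge of -0.29 e. Those of the other show C6 with a charge of 0.02 e at the transition state of the substituted carbon at terminal nitrogen path and C8 with a charge of -0.25 e. At the nitrogen that bears the methylsulfonyl group, the charge on N1 at the transition state of the substituted carbon at substituted nitrogen path, -0.52 e, is more negative than that at the transition state of the substituted carbon at terminal nitrogen path, -0.46 e.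

Does the charge on N1 at the transition state go along with the barrier in this pair?

In this pair the lower barrier in electronic energy above the separated molecules at ωB97M-V/def2-TZVP//B3LYP-D3(BJ)/def2-SVP in the gas phase goes with the more negative charge on N1 at the transition state.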